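`CC(C)(C)Oc1ccc(-[c:7]2[n:5][s:1][c:6](=O)[o:8]2)cc1`

Question: which bonds change in the step below, and how far apart do two kinds of calculation place its barrier?

On C7 of the reactant `CC(C)(C)Oc1ccc(-[c:7]2[n:5][s:1][c:6](=O)[o:8]2)cc1` sits a benzene ring, which carries a tert-butoxy group in the para position. The neighbours of C7 in the five-membered ring are N5 and O8. C6 carries a carbonyl oxygen outside the ring and is bonded to O8 and S1. S1 lies between N5 and C6 and carries no substituent, and N5 carries none either. The reactant is drawn without formal charges.

The reaction as drawn is `CC(C)(C)Oc1ccc(-[c:7]2[n:5][s:1][c:6](=O)[o:8]2)cc1>>CC(C)(C)Oc1ccc([C:7]#[N+:5][S-:1])cc1.O=[C:6]=[O:8]`. As drawn, from left to right, this step is a loss of carbon dioxide from a 1,3,4-oxathiazol-2-one to a nitrile sulfide.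

Of the five ring bonds, four change, and the one between N5 and S1 stays. C7-O8 breaks, and S1-C6 breaks in the same step. No bond forms between atoms that are apart in the reactant. The two bonds lost are those that tie C6 and O8 to the rest of the ring, and the five-membered ring is gone. Every bond on the list of changes lies in that ring, and the benzene ring and the tert-butoxy group stand as drawn on both sides.

The departing unit is carbon dioxide, `O=[C:6]=[O:8]`: C6 now bears O8 and the former carbonyl oxygen, each by a double bond. In the other product, `CC(C)(C)Oc1ccc([C:7]#[N+:5][S-:1])cc1`, C7 bears N5 by a triple bond, N5 bears a formal positive charge, and S1, now terminal, bears a formal negative charge.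

Counted from the reactant at its lowest located minimum: electronic energies, gas phase, geometries from B3LYP-D3(BJ)/def2-SVP throughout. This step's barrier reads 33.0 kcal/mol at B3LYP-D3(BJ)/def2-SVP and 32.0 kcal/mol at B3LYP-D3(BJ)/def2-TZVP, a move by -1.0 kcal/mol. That move has a median of -0.6 kcal/mol in its class (170 steps computed alike) and runs from -1.0 kcal/mol to -0.3 kcal/mol in eight of ten: this step lies at the lower edge of that span. The barrier at B3LYP-D3(BJ)/def2-SVP with the class's median added came within 0.4 kcal/mol of the barrier at B3LYP-D3(BJ)/def2-TZVP in eight of ten or more of these steps: allow for as much on a next step of the class. For this step too the sum came within the allowance: 32.4 kcal/mol, 0.4 kcal/mol from its barrier at B3LYP-D3(BJ)/def2-TZVP; with nothing added the two barriers lie 1.0 kcal/mol apart; this step is one of the 170 steps counted.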